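`CCO[C:3]1=[C:6](Cl)[C:2](=[O:1])[C:5](=[O:8])[O:4]1>>CCO[C:3]([C:6](Cl)=[C:2]=[O:1])=[O:4].[C-:5]#[O+:8]`

`CC(=O)c1ccc([C:3]2=[C:6](Cl)[C:2](=[O:1])[C:5](=[O:8])[O:4]2)cc1>>CC(=O)c1ccc([C:3]([C:6](Cl)=[C:2]=[O:1])=[O:4])cc1.[C-:5]#[O+:8]`

Taken from left to right as drawn, the one reaction is a loss of carbon monoxide from a furan-2,3-dione to an alpha-oxoketene and so is the other.

The ethoxy member and the 4-acetylphenyl member differ in one group, the one on C3: an ethoxy group in the first, a 4-acetylphenyl group in the second. On the left-hand side of each reaction stands one molecule, a five-membered ring of C3, C6, C2, C5 and O4, with O1 as the carbonyl oxygen on C2, O8 as the carbonyl oxygen on C5, and a double bond between C3 and C6. On the right-hand side stand two molecules: the open-chain alpha-oxoketene, and carbon monoxide, made up of C5 and O8. In both members the two bonds O4-C5 and C5-C2 break, and the ring is gone. No pair of atoms is joined on the right-hand side that is unjoined on the left. The right-hand side has multiple bonds in their place: O4-C3 rises to a double bond, C2-C6 rises to a double bond, and C5-O8 is drawn as a triple bond, while C6-C3 drops to a single bond. On both sides the changed group sits directly on C3, an atom whose bonds change, and C3 stands next to O4. In the ethoxy member the atom bound to C3 is the ethoxy oxygen. In the 4-acetylphenyl member it is a benzene ring carbon, and the acetyl group stands on the opposite ring position, away from the atoms whose bonds change.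

Only the level changes; the reaction energies stay electronic and in the gas phase; a reaction energy is, for both members, the difference between the separate, relaxed molecules of the two sides, left-hand side subtracted from right-hand side; two reaction energies within 1.0 kcal/mol of each other are too close to call; otherwise the more negative one is named as the lower; at neither level is a structure relaxed again: reactants and products stand as optimised at B3LYP-D3(BJ)/def2-SVP.

The ethoxy member's reaction energy at M06-2X/def2-TZVP amounts to 7.2 kcal/mol, the 4-acetylphenyl member's to 21.5 kcal/mol; the ethoxy member's reaction energy is the lower of the two, by 14.3 kcal/mol.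

At ωB97M-V/def2-TZVP the ethoxy member shows a reaction energy of 6.7 kcal/mol, the 4-acetylphenyl member one of 20.1 kcal/mol; the two differ by 13.4 kcal/mol, with the ethoxy member the lower.

The difference, the 4-acetylphenyl member's reaction energy less the ethoxy member's, is itself a reaction energy: that of a formal exchange, the 4-acetylphenyl member's reaction run forwards and the ethoxy member's run backwards.

On going from M06-2X/def2-TZVP to ωB97M-V/def2-TZVP the reaction energy of the ethoxy member shifts by -0.5 kcal/mol, the one of the 4-acetylphenyl member by -1.4 kcal/mol; the difference reads +14.3 kcal/mol at M06-2X/def2-TZVP and +13.4 kcal/mol at ωB97M-V/def2-TZVP and so changes by 0.9 kcal/mol.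

The count for this class covers 345 pairs built from 238 reactions: signs aside, the median is 0.6 kcal/mol for a reaction energy's shift and 0.2 kcal/mol for a difference's change, and 0.7 kcal/mol bounds the change in eight pairs out of ten; a lower member can be named at M06-2X/def2-TZVP in 197 pairs: at ωB97M-V/def2-TZVP the same member is lower in 184, the other in none, and the call is too close in 13; this pair is part of that count.

Looking ahead to the next pair of this class, no correction is applied: the difference at M06-2X/def2-TZVP is taken over at ωB97M-V/def2-TZVP, and eight times out of ten that misses by 0.7 kcal/mol or less; the ranking is kept in 184 of 197 ranked pairs; for a single reaction energy the median shift is 0.6 kcal/mol, two times the difference's 0.2 kcal/mol or more; the 0.7 kcal/mol reflects how the differences scatter, not how accurate either level is.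

For this pair the rule is off by 0.9 kcal/mol, a miss outside the 0.7 kcal/mol that covers eight pairs in ten; and the ethoxy member keeps the lower reaction energy from M06-2X/def2-TZVP to ωB97M-V/def2-TZVP.

How often such an estimate holds was counted on some computed cases of the class; for further cases it may hold less often.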